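What changes at the atoms of the step `c1cc([N+:8]([CH-:7][CH:2]=[CH2:3])=[CH2:9])co1>>c1cc([N:8]2[CH:7]=[CH:2][CH2:3][CH2:9]2)co1`, and where does this step stand in its class?

On the left, N8 carries a furan ring, bound through a ring carbon, and two carbon groups: C9, a methylene end joined to N8 by a double bond, and C7, joined to N8 by a single bond. As drawn, from left to right, this step is a 1,5-electrocyclisation of a C-vinyl azomethine ylide.

The reactant `[CH2:3]=[CH:2][CH-:7][N+:8](=[CH2:9])c1ccoc1` holds an open chain of five atoms, C9, N8, C7, C2 and C3, with the furan ring as a branch on N8. Its formal charges are positive on N8 and negative on C7, which bears one hydrogen. C2 also bears one hydrogen and is joined by a double bond to C3, a second methylene end. The product `[CH:2]1=[CH:7][N:8](c2ccoc2)[CH2:9][CH2:3]1` has no formal charges, and in it N8, C7, C2, C3 and C9 make up a five-membered ring. No bond is gone as drawn. The new bond is C3-C9, between the two methylene ends, and it closes that ring. C7-C2 rises to a double bond. N8-C9 drops to a single bond, and C2-C3 drops to a single bond.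

One set of geometries, optimised at B3LYP-D3(BJ)/def2-SVP, serves both levels; a reaction energy is the difference between the reactant and the product, each at its lowest located minimum; the comparison is of electronic energies in the gas phase. This step's reaction energy reads -41.9 kcal/mol at B3LYP-D3(BJ)/def2-SVP and -48.7 kcal/mol at ωB97M-V/def2-TZVP: a shift of -6.8 kcal/mol. For this class (124 counted steps), the shift has a median of -6.4 kcal/mol, eight of ten from -8.1 kcal/mol to -3.9 kcal/mol; this step is among those counted and lies inside that span. For a further step in this class, its reaction energy at B3LYP-D3(BJ)/def2-SVP less 6.4 kcal/mol stands for the one at ωB97M-V/def2-TZVP, allowing 2.5 kcal/mol, that span's farthest reach from its median; the margin is on the shift between the two levels alone, not on how accurate either level is. On this step: -41.9 kcal/mol less 6.4 kcal/mol gives -48.3 kcal/mol; the value computed at ωB97M-V/def2-TZVP is -48.7 kcal/mol, a gap of 0.4 kcal/mol, inside the margin.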